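`C[C:4]1=[CH:1]O[CH:8](O)[NH:9]1`

Let us begin with the ring in which the bonds change: at the saddle point the reacting atoms close a ring of four atoms, and H8 is the one that travels. We write the step out as `C[C:4]1=[CH:1]O[CH:8](O)[NH:9]1>>C[C:4]1=[NH+:9][C-:8](O)O[CH2:1]1`.

Now we read the reactant, `C[C:4]1=[CH:1]O[CH:8](O)[NH:9]1`. It is a five-membered ring. C8 carries a hydroxyl group and H8, and it stands between the ring oxygen and N9. C4 carries the methyl group and is drawn with a double bond to C1. C1 is bonded to the ring oxygen on its other side.

In the product, `C[C:4]1=[NH+:9][C-:8](O)O[CH2:1]1`, the former H8 stands on C1. So C8-H8 breaks and C1-H8 forms, both in the same step. C4-C1 drops to a single bond. The drawing puts a positive formal charge on N9 and a negative one on C8, with a double bond from C4 to N9.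

What do we want to know? How high is the climb when H8 crosses the ring? And how much does that number move when we change the level and keep the structures? We need a convention for the energies, so let us fix it: unless something else is named, an energy here is an electronic energy at B3LYP-D3(BJ)/def2-SVP in the gas phase, and a barrier is counted from the minimum at the reactant end of the path.

For the hydrogen shift we write on the board a barrier of 68.3 kcal/mol in electronic energy above the minimum at the reactant end of the path at B3LYP-D3(BJ)/def2-SVP in the gas phase. For the other end of the path, the optimised minima give a 43.8 kcal/mol reaction energy in electronic energy between the minima at the two ends of the path at B3LYP-D3(BJ)/def2-SVP in the gas phase.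

Two levels remain on our board. With the next one the step has a barrier of 71.2 kcal/mol in electronic energy above the minimum at the reactant end of the path at M06-2X/def2-TZVP//B3LYP-D3(BJ)/def2-SVP in the gas phase, and beside it stands a 50.1 kcal/mol reaction energy in electronic energy between the minima at the two ends of the path at M06-2X/def2-TZVP//B3LYP-D3(BJ)/def2-SVP in the gas phase. Against our starting value, in electronic energy in the gas phase, the change from B3LYP-D3(BJ)/def2-SVP to M06-2X/def2-TZVP//B3LYP-D3(BJ)/def2-SVP raises the barrier, counted from the minimum at the reactant end of the path, by 2.9 kcal/mol.

Then the remaining one, for which the computed values are a barrier of 70.0 kcal/mol in electronic energy above the minimum at the reactant end of the path at ωB97M-V/def2-TZVP//B3LYP-D3(BJ)/def2-SVP in the gas phase and a 50.9 kcal/mol reaction energy in electronic energy between the minima at the two ends of the path at ωB97M-V/def2-TZVP//B3LYP-D3(BJ)/def2-SVP in the gas phase. As for the shift, in electronic energy in the gas phase, the change from B3LYP-D3(BJ)/def2-SVP to ωB97M-V/def2-TZVP//B3LYP-D3(BJ)/def2-SVP raises the barrier, counted from the minimum at the reactant end of the path, by 1.7 kcal/mol.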